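Let us begin with what the forecaster had on the board. It saw the drawn structures, the bonds that change, the level and the medium. It saw no number of the calculation, and we keep to the same order here: structures, then expectations, then results.

The reaction as drawn goes up first: `C[C:1](C)=[S+:6][O-:8].Fc1c(F)c(F)c([C:9]#[CH:2])c(F)c1F>>C[C:1]1(C)[S:6][O:8][C:9](c2c(F)c(F)c(F)c(F)c2F)=[CH:2]1`.

As drawn, from left to right, this step is a 1,3-dipolar cycloaddition of a sulfine (a thiocarbonyl oxide) to an alkyne.

Partner A is `C[C:1](C)=[S+:6][O-:8]`, which bears C1, S6 and O8, and partner B is `[CH:2]#[C:9]c1c(F)c(F)c(F)c(F)c1F`, which bears C2 and C9.

Let us read the drawing. C1 carries two methyl groups and stands doubly bonded to S6. S6 bears the positive formal charge and O8 the negative one. On the other molecule, C9 carries the pentafluorophenyl ring, and C2 is the terminal alkyne carbon with its hydrogen. Two bonds form, C1-C2 and O8-C9. The drawn product holds a ring of five atoms: C1, S6, O8, C9 and C2.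

Now we follow the forecaster from those structures. The forecaster reasoned that the two methyl groups on C1 should push electron density and make C1 the nucleophilic end of the dipole. It reasoned that the pentafluorophenyl group on C9 should withdraw electron density, and that the terminal carbon C2 should be the site of attack. The forecaster expected the carbon-carbon bond to be clearly ahead of the carbon-oxygen bond at the transition state, with the carbon-oxygen bond still stretched. The forecaster thought that the alkyne should offer a lowered empty orbital. It reasoned that the alkyne would have to bend, and that the sulfine would have to give up some delocalisation. It guessed a figure for the barrier from these costs. The forecaster judged that the partial bonding on the carbon side should be substantial, and it concluded that the transition state would be central.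

Now we turn to the calculation, starting with the saddle point itself. It has a single imaginary frequency of 430i cm-1, and the path runs in one stage.

We take the carbon-carbon contact to begin with. The optimised saddle point has a C1-C2 distance of 2.04 Å at the transition state.

The forecast of 2.15 Å for C1-C2 is 0.11 Å longer than the calculated value and counts as a hit.

Across the ring, on the oxygen side, the structure has an O8-C9 distance of 2.46 Å.

The forecast of 2.45 Å for O8-C9 is 0.01 Å shorter than the calculated value and counts as a hit.

For scale, the product ring has a C1-C2 distance of 1.51 Å at the product end of the path and an O8-C9 distance of 1.36 Å.

Distances alone leave the electronic side of the matter open, so we need a second measure on the board. Here the charges are IAO charges and the bond orders are of Wiberg's kind, in the IAO basis, at B3LYP-D3(BJ)/def2-SVP. The bond order of C1-C2 at the transition state, 0.44, is larger than that of O8-C9, 0.19. The three bonds of the old framework stand at a bond order of 1.22 for C1-S6 at the transition state, a bond order of 2.40 for C2-C9 and a bond order of 1.19 for S6-O8. The motion across the saddle has its own division: C1-C2 makes up 84% of the stretching of the two forming bonds in the imaginary mode, and O8-C9 makes up 16% of the stretching of the two forming bonds in the imaginary mode. On the path as a whole, along the path C1-C2 changes before O8-C9. We can also ask how much of the journey each new bond has made. C1-C2 has covered 44% of the way to its product bond order at the transition state, and O8-C9 has covered 18% of the way to its product bond order. On average the two forming bonds stand at 31% of their change in bond order. The calculation also assigns a synchronicity of 0.58 at the transition state.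

That brings us to the character of the saddle point as a whole: the blind forecast that the transition state would be central does not hold: the transition state is early.

Let us look at the charges, each atom beside its starting value. At the carbon end of partner A we compare C1 with a charge of -0.17 e at the reactant end of the path with C1 with a charge of -0.09 e at the transition state. At the oxygen end we compare O8 with a charge of -0.82 e at the reactant end of the path with O8 with a charge of -0.74 e at the transition state. On partner B, the terminal carbon pairs C2 with a charge of -0.20 e at the reactant end of the path with C2 with a charge of -0.20 e at the transition state. The ring-bearing carbon pairs C9 with a charge of -0.02 e at the reactant end of the path with C9 with a charge of 0.03 e at the transition state.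

Energies are the last thing to go on the board, and they need a convention: barriers are counted from the separated molecules; unless something else is named they are given in electronic energy, in the gas phase, at ωB97M-V/def2-TZVP//B3LYP-D3(BJ)/def2-SVP. For the overall step, the calculation has a -47.2 kcal/mol reaction energy in electronic energy between the separate, relaxed molecules of the two sides at ωB97M-V/def2-TZVP//B3LYP-D3(BJ)/def2-SVP in the gas phase.

Reaching the saddle-point geometry has a price for both molecules: the electronic distortion energy of partner B at B3LYP-D3(BJ)/def2-SVP in the gas phase, 8.9 kcal/mol, is smaller than that of partner A, 16.5 kcal/mol. Against that price stands an electronic interaction energy of -14.4 kcal/mol between the two distorted partners at the transition state at B3LYP-D3(BJ)/def2-SVP in the gas phase.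

The continuum media come next. Going from the gas phase to the SMD (solvation model based on density) continuum model of toluene at B3LYP-D3(BJ)/def2-SVP, in electronic energy, raises the barrier, counted from the separated molecules, by 1.3 kcal/mol. Going from the gas phase to the SMD (solvation model based on density) continuum model of acetonitrile at B3LYP-D3(BJ)/def2-SVP, in electronic energy, raises the barrier, counted from the separated molecules, by 2.0 kcal/mol.

Finally we reach the height of the climb itself. On the geometries optimised at B3LYP-D3(BJ)/def2-SVP, the saddle point's and those of the minima on both sides, the barrier in electronic energy above the separated molecules in the gas phase comes to 11.1 kcal/mol at B3LYP-D3(BJ)/def2-SVP, 10.7 kcal/mol at B3LYP-D3(BJ)/6-31G(d), 22.5 kcal/mol at M06-2X/def2-TZVP, 16.8 kcal/mol at ωB97X-D/def2-SVP and 22.1 kcal/mol at ωB97M-V/def2-TZVP.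

The blind forecast of 18.0 kcal/mol for the barrier in electronic energy above the separated molecules at ωB97M-V/def2-TZVP//B3LYP-D3(BJ)/def2-SVP in the gas phase lies 4.1 kcal/mol under the calculated value.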